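Start with the groups, read off `C/[N:1]=[N+:9](\C)[N-:3]c1ccccc1F.C[C:5]#[CH:6]>>C[N:1]1[N:9](C)[N:3](c2ccccc2F)[C:5](C)=[CH:6]1`. The first molecule is a chain of three nitrogens with N9 in the middle. The end atom N1 carries a methyl group, and N9 carries a second methyl group. The other end atom, N3, carries a phenyl ring with a fluorine on the ring carbon next to the one bonded to N3. N1 is drawn double-bonded to N9, with the formal plus charge on N9 and the formal minus charge on N3. The second molecule is propyne, a terminal alkyne: C5 carries the methyl group, C6 carries the hydrogen, and a triple bond joins the two.

Now the changes. Two bonds form, each from one end of the nitrogen chain to one alkyne carbon: N1-C6 forms at the hydrogen-bearing carbon, and N3-C5 forms at the methyl-bearing carbon. N1-N9 drops to a single bond, and C6-C5 drops to a double bond. New in the product is a ring of five atoms, made up of the three nitrogens and the two former alkyne carbons. Each of its nitrogens now has three single bonds and a neutral formal charge.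

47 reactions that we have computed ourselves make up a card (the numbers of one class's reactions, counted together) of this reaction's class: each is, as drawn, a 1,3-dipolar cycloaddition of an azimine to an alkyne; these reactions all pair an azimine that bears methyl groups on its middle nitrogen and one end nitrogen and a group on the other, with a terminal alkyne; the card takes, of each reaction, the path that bonds the substituted carbon of the alkyne to the end nitrogen of the dipole that bears no methyl group; they have 15 to 19 non-hydrogen atoms in all. Electronic energies throughout, at ωB97M-V/def2-TZVP//B3LYP-D3(BJ)/def2-SVP in the gas phase; barriers are measured from the separated molecules. 15.1 kcal/mol is the card's median barrier, and 11.3 kcal/mol to 17.7 kcal/mol holds eight of ten of its barriers. The card checks itself: one member is left out and estimated by the median of the rest, and so each in turn; the mean miss is 2.4 kcal/mol, and for 51% of the members the estimate comes within two kcal/mol. For this reaction the estimate, the median of the other members, is 15.0 kcal/mol. Computed, this reaction's barrier comes to 17.0 kcal/mol. Among the card's barriers this one lies inside the span that holds eight of ten. The estimate missed by 2.0 kcal/mol, too low; that is about as large as the card's mean error of 2.4 kcal/mol. At the saddle point, eight of ten of the card's reactions show N1-C6 at 1.96 Å to 2.06 Å; estimate 2.02 Å, calculation 2.01 Å; eight of ten of the card's reactions show N3-C5 at 2.24 Å to 2.46 Å; estimate 2.33 Å, calculation 2.31 Å. Of the two forming bonds, estimate and calculation have the same one as the longer: N3-C5.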